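Look at the reacting atoms, class, and at the groups that sit on them: `C[C:7]#[N+:1][S-:5].c1coc([CH:9]=[O:2])n1>>C[C:7]1=[N:1][S:5][O:2][C@H:9]1c1ncco1`. On the left, C7 carries a methyl group and a triple bond to N1, and N1 is bonded to S5, the end atom of the chain. On the right, C9 is an aldehyde carbon: it bears a hydrogen, a double bond to O2 and an oxazole ring, attached through the ring carbon that stands between the ring oxygen and the ring nitrogen. As drawn, from left to right, this step is a 1,3-dipolar cycloaddition of a nitrile sulfide to a carbonyl group. This way round is one of two ways in which these two partners could add; calculation alone does not settle which way such partners take in an experiment. What, then, is each molecule? The left one is the nitrile sulfide, with a formal positive charge on N1 and a formal negative charge on S5; the right one is an aldehyde on an oxazole ring. Which bonds change? Two bonds form, C7-C9 and S5-O2. C7-N1 drops to a double bond, and C9-O2 drops to a single bond. And what is new in the product? You now have a five-membered ring that carries no formal charges, with S5 bonded to O2. C9 is a stereocentre as drawn, bearing its hydrogen, the oxazole ring, O2 and C7. Both barriers start from the separated molecules; B3LYP-D3(BJ)/def2-SVP is the level of geometries, harmonic frequencies and energies alike; the gases are ideal, 1 atm each, 298.15 K; in this class two molecules meet at the saddle point. The Gibbs free energy of activation is the electronic barrier plus the changes in zero-point energy and thermal enthalpy, plus the entropy term, which is minus the temperature times the change in entropy. This step's barrier is 10.6 kcal/mol in electronic energy and 23.6 kcal/mol in free energy: a correction of +13.0 kcal/mol. Two molecules become one unit at the saddle point, so free motion turns into vibration: the entropy term alone comes to +12.7 kcal/mol. Over 52 counted steps of the class: a median correction of +13.8 kcal/mol, +12.3 kcal/mol to +15.1 kcal/mol for four in five; this step's correction lies inside that range. For a further step of the class: its electronic barrier plus 13.8 kcal/mol, margin 1.5 kcal/mol: enough in at least four of five counted steps. 10.6 kcal/mol plus 13.8 kcal/mol makes 24.4 kcal/mol; computed: 23.6 kcal/mol; the gap, 0.8 kcal/mol, lies inside the margin.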